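The bonds to be made and broken are read from the labelled reaction `C1[CH:3]=[CH:7][CH:8]=[CH:9]1.C[C:5](C)=[S:2]>>C[C:5]1(C)[C@H:3]2C[C@H:9]([CH:8]=[CH:7]2)[S:2]1`. The step drawn here, read from left to right, is a hetero-Diels-Alder reaction of a diene with a thiocarbonyl compound. The left side holds two molecules. One is cyclopentadiene, `[CH:7]1=[CH:3]C[CH:9]=[CH:8]1`, a five-membered carbon ring with double bonds at C3-C7 and C8-C9. The other is thioacetone, `C[C:5](C)=[S:2]`, with a double bond at C5-S2. The right side holds one molecule, the bicyclic thioether `C[C:5]1(C)[S:2][C@H:9]2[CH:8]=[CH:7][C@@H:3]1C2`. Two bonds form, C3-C5 and C9-S2. No atom pair loses its bond entirely; the change on that side lies in the double bonds. C3-C7, C8-C9 and C5-S2 each drop to a single bond, and C7-C8 rises to a double bond. C5 carries two methyl groups, and the new bond to C3 makes it a quaternary carbon. C3 and C9 carry one hydrogen each and become stereocentres, bridged by the unlabelled methylene carbon. S2 carries no further group. The product contains a six-membered ring with one sulfur atom in it.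

Each reaction energy is the difference between the separate, relaxed molecules of the two sides: what the product side has, less what the reactant side has; the level is B3LYP-D3(BJ)/def2-SVP in the gas phase, for geometries and harmonic frequencies too; the class is one in which two molecules become one; the free energies refer to 298.15 K and to ideal gases at 1 atm each; by the entropy term is meant minus the temperature times the step's change of entropy: plus where entropy falls, minus where it rises. A correction of +18.6 kcal/mol leads from this step's reaction energy of -25.5 kcal/mol in electronic energy to -6.9 kcal/mol in free energy. The entropy term alone comes to +15.3 kcal/mol: the product is one molecule where two moved and turned freely, and that motion is now vibration; zero-point energy and thermal enthalpy make up the other +3.3 kcal/mol of the correction. Class aside, over 30,148 computed steps in which two molecules become one, none larger than 28 non-hydrogen atoms, +18.1 kcal/mol is the median correction, and from +16.0 kcal/mol to +19.8 kcal/mol lie four in five; where no class is known, the rule by the count of molecules serves: add 18.1 kcal/mol to the electronic reaction energy and keep a margin of 2.1 kcal/mol. The margin is too narrow for some kinds of joining, though, whose correction is only about 15 kcal/mol. Taken by itself, this class has 160 counted steps with a median correction of +17.9 kcal/mol, and +16.9 kcal/mol to +18.9 kcal/mol holds four in five; this step lies inside that range. The class's rule gives a further step's reaction energy in free energy as its electronic reaction energy plus 17.9 kcal/mol, and its margin is 1.0 kcal/mol, and at least four in five of the counted corrections lie that near the median; a margin here is on the correction alone, not on the reaction energy's own accuracy. Here the rule by the count of molecules yields -7.4 kcal/mol and the calculation -6.9 kcal/mol: a gap of 0.5 kcal/mol, inside that rule's margin of 2.1 kcal/mol. With the class's median instead, -25.5 kcal/mol plus 17.9 kcal/mol makes -7.6 kcal/mol, 0.7 kcal/mol away from the computed -6.9 kcal/mol, inside the class's margin of 1.0 kcal/mol; of the two the rule by the count of molecules lands nearer.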